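`Cl[C:9]([CH:3]=[C:10]=[O:6])=[O:4].CCO[C:8]#[CH:2]>>CCO[c:8]1[o:4][c:9](Cl)[cH:3][c:10](=[O:6])[cH:2]1`

`Cl[C:9]([CH:3]=[C:10]=[O:6])=[O:4].FC(F)(F)[C:8]#[CH:2]>>FC(F)(F)[c:8]1[o:4][c:9](Cl)[cH:3][c:10](=[O:6])[cH:2]1`

One class holds both reactions shown: taken from left to right as drawn, either one is a [4+2] cycloaddition of an alpha-oxoketene with an alkyne to a 4H-pyran-4-one.

One group separates the two structures: the substituent on C8 is an ethoxy group in the ethoxy member and a trifluoromethyl group in the trifluoromethyl member. The left-hand side of each reaction holds two molecules. One is the same alpha-oxoketene in both members: C9 carries chlorine, is double-bonded to O4 and is joined to C3, while C3 is double-bonded to C10 and C10 to O6. The other is a terminal alkyne with its triple bond between C8 and C2, and C2 carries hydrogen. The right-hand side holds one molecule, a six-membered ring of O4, C8, C2, C10, C3 and C9. In both members, two bonds form, O4-C8 and C10-C2, and no pair of bonded atoms comes apart. O4-C9 drops to a single bond, as does C3-C10, C9-C3 rises to a double bond, and C8-C2 is a double bond on the right-hand side. The changed group sits directly on C8, an atom whose bonds change, on both sides of each reaction. On the left-hand side, C8 is the substituted alkyne carbon; on the right-hand side, it is the ring carbon between O4 and C2.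

A difference of 1.0 kcal/mol or less is too close to call; above that, the lower reaction energy is the more negative or less positive one; right-hand side less left-hand side, taken between the separate, relaxed molecules of the two sides: that is either member's reaction energy; structures are not part of the comparison: reactants and products are the gas-phase ones in both media; neither the kind of energy nor the level changes: each number is an electronic reaction energy at B3LYP-D3(BJ)/def2-SVP.

For the reaction energy in the gas phase the calculation returns -61.9 kcal/mol for the ethoxy member and -52.6 kcal/mol for the trifluoromethyl member: the ethoxy member is lower in reaction energy by 9.3 kcal/mol.

Taken in a conductor-like polarizable continuum model of toluene, the reaction energy is -61.8 kcal/mol in the ethoxy member's case and -51.8 kcal/mol in the trifluoromethyl member's: the ethoxy member is lower in reaction energy by 10.0 kcal/mol.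

Subtracting the ethoxy member's reaction energy from the trifluoromethyl member's gives the energy of a formal exchange: the trifluoromethyl member's reaction forwards, the ethoxy member's backwards.

The step from the gas phase to the conductor-like model of toluene changes the reaction energy of the ethoxy member by +0.1 kcal/mol and that of the trifluoromethyl member by +0.8 kcal/mol; the difference between the two changes by 0.7 kcal/mol, from +9.3 kcal/mol to +10.0 kcal/mol.

The count for this class covers 333 pairs built from 229 reactions: this change of medium shifts a reaction energy by 0.6 kcal/mol and the difference within a pair by 0.2 kcal/mol, median sizes; in eight pairs out of ten the difference changes by at most 0.5 kcal/mol; a lower member can be named in the gas phase in 217 pairs: in the conductor-like model of toluene the same member is lower in 207, the other in none, and the call is too close in 10; that count includes this pair.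

For a pair of the class that was not counted, the difference in the gas phase serves as the estimate in the conductor-like model of toluene, to within 0.5 kcal/mol eight times out of ten; of the 217 ranked pairs the ranking survives in 207; single reaction energies are shifted at least twice as much, 0.6 kcal/mol against 0.2 kcal/mol in the median; the 0.5 kcal/mol reflects how the differences scatter, not how accurate the continuum model is.

For this pair the rule is off by 0.7 kcal/mol, a miss outside the 0.5 kcal/mol that covers eight pairs in ten; the ethoxy member stays the lower member, in the gas phase and in the conductor-like model of toluene.

How often such an estimate holds was counted on some computed cases of the class; for further cases it may hold less often.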